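In the ketene `CC[C:4](CC)=[C:2]=O` two ethyl groups sit on C4, the terminal carbon of the cumulated chain, and the central carbon C2 carries the oxygen; in the alkyne `CO[C:9]#[CH:1]` a methoxy group sits on C9, and C1 carries one hydrogen. The change as drawn is `CC[C:4](CC)=[C:2]=O.CO[C:9]#[CH:1]>>CC[C:4]1(CC)[C:2](=O)[CH:1]=[C:9]1OC`. The step drawn here, read from left to right, is a [2+2] cycloaddition of a ketene with an alkyne to a cyclobutenone. Two bonds form in this step, and each joins a carbon of the ketene to a carbon of the alkyne. The new bond C4-C9 links the carbons that bear the ethyl and methoxy groups, and the new bond C2-C1 links the carbon bearing oxygen to the one bearing hydrogen. C4-C2 drops to a single bond. C1-C9 drops to a double bond. The product `CC[C:4]1(CC)[C:2](=O)[CH:1]=[C:9]1OC` has a ring of four carbons in the sequence C4, C2, C1, C9, and in it C4 is bonded to four carbons.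

Every barrier here is an electronic energy at B3LYP-D3(BJ)/def2-SVP; the structures are the gas-phase ones throughout, and a solvent model is laid on them in single-point calculations; a barrier is counted from the separated molecules. This step has a barrier of 14.6 kcal/mol in the gas phase and one of 11.4 kcal/mol in a conductor-like polarizable continuum model of acetonitrile, a shift of -3.2 kcal/mol with the change of medium. In the class as counted, 80 steps, the barrier shifts by a median of -1.7 kcal/mol, in eight of ten steps by -3.2 kcal/mol to -0.4 kcal/mol; this step belongs to those counted and lies at the lower edge of that span. For a further step that belongs to this class, the class's rule gives that step's barrier in the conductor-like model of acetonitrile as the one in the gas phase less 1.7 kcal/mol, the margin being 1.5 kcal/mol (so far does the span reach from its median); the margin tells how well the one medium's barrier can stand in for the other's, nothing on the continuum model's accuracy; at 1.5 kcal/mol the margin is over half of the median's 1.7 kcal/mol: the rule says which way the barrier shifts rather than how far. Taking this step as the case, 14.6 kcal/mol less 1.7 kcal/mol is 12.9 kcal/mol, and the calculation in the conductor-like model of acetonitrile has 11.4 kcal/mol; the two lie 1.5 kcal/mol apart, inside the margin; with nothing taken off the gap would be 3.2 kcal/mol.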